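`COC(OC)[C@@H:7]([CH:1]=[CH2:2])[O:3][C:5](C)=[CH2:9]`

C9-C2 has to be made and O3-C7 has to be broken in `COC(OC)[C@@H:7]([CH:1]=[CH2:2])[O:3][C:5](C)=[CH2:9]>>COC(OC)/[CH:7]=[CH:1]\[CH2:2][CH2:9][C:5](C)=[O:3]`. As drawn, from left to right, this step is a Claisen-type [3,3]-sigmatropic rearrangement of an allyl vinyl or allyl aryl ether, sulfide or amine. The reactant is an ether whose oxygen, O3, links two carbons. On one side stands C5, which carries a methyl group and a double bond to the terminal methylene carbon C9. On the other side stands C7, a stereocentre that carries one hydrogen, a dimethoxymethyl group and a vinyl group made up of C1 and the terminal methylene carbon C2. The product is an open-chain methyl ketone with a dimethyl acetal at the other end of its chain. C5-O3 rises to a double bond, and C5 is now the ketone carbon, while C9-C5 drops to a single bond. C7-C1 rises to a double bond, while C1-C2 drops to a single bond. The stereocentre at C7 is gone: C7 is now an alkene carbon bearing the dimethoxymethyl group, drawn cis to C2 across the new double bond. C2 and C9 are the two methylene links between the alkene carbon C1 and the ketone carbon C5. Every structure stays as optimised in the gas phase; a solvent model changes the energy alone; all barriers rest on electronic energies from B3LYP-D3(BJ)/def2-SVP; barriers are heights above the reactant at its lowest located minimum. For this step a barrier of 27.4 kcal/mol in the gas phase stands beside one of 26.9 kcal/mol in a conductor-like polarizable continuum model of acetonitrile: a change of -0.5 kcal/mol. Across the 2,229 steps counted in this class, the same change of medium shifts the barrier by -1.2 kcal/mol in the median, and by -2.1 kcal/mol to -0.2 kcal/mol in eight of ten; this step is one of the counted; it lies within that span. Turning to a further step of this class, the class's rule gives that step's barrier in the conductor-like model of acetonitrile as the one in the gas phase less 1.2 kcal/mol; the margin on that is 1.0 kcal/mol, the span's greatest distance from the median; the margin is on the shift alone, not on how true the continuum model is; more than half of the median shift is margin here (1.0 kcal/mol of 1.2 kcal/mol): the direction carries to a further step, the size much less so. For the step at hand, 27.4 kcal/mol less 1.2 kcal/mol gives 26.2 kcal/mol; computed in the conductor-like model of acetonitrile, the barrier is 26.9 kcal/mol; the gap, 0.7 kcal/mol, lies inside the margin; the barrier in the gas phase, left as it is, lies 0.5 kcal/mol from the value computed in the conductor-like model of acetonitrile: nearer than the rule's estimate.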